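Which bonds must be made and broken in the step `C[C:4]([CH3:2])=[C:7](C)[N-:9][N+:10]#[C:1]c1ccc(C#N)cc1>>C[C:4](=[CH2:2])/[C:7](C)=[N:9]\[N:10]=[CH:1]\c1ccc(C#N)cc1`, and what does each side of it hold?

The step drawn here, read from left to right, is a [1,6] shift of hydrogen from a methyl group, cis to the dipole on the far carbon of the vinyl group, to the nitrile carbon of an N-vinyl nitrile imine, giving an azine. This shift is one of two rival steps of this nitrile imine, and this calculation does not show it to beat the other, ring closure to a 4H-pyrazole.

The bond to be made is H2-C1 and the bond to be broken is H2-C2: H2 passes from C2 to C1. On the left stands the nitrile imine `C[C:4]([CH3:2])=[C:7](C)[N-:9][N+:10]#[C:1]c1ccc(C#N)cc1`, whose reacting chain runs from C1 through N10 and N9 to C7 and on to C4 and C2. C1 carries a benzene ring with a cyano group para to it, holds no hydrogen, and is joined to N10 by a bond drawn triple. N10 bears the formal positive charge and N9 the formal negative charge. N9 is bonded to C7, which carries a methyl group and a double bond to C4. C4 carries two groups besides: C2, a methyl group that holds H2 and two further hydrogens, and a second methyl group. On the right stands the azine `[CH2:2]=[C:4](C)/[C:7](C)=[N:9]\[N:10]=[CH:1]\c1ccc(C#N)cc1`, which has no formal charges. C1 now bears the former H2 beside the benzene ring, and N10-C1 is drawn double. C7-N9 rises to a double bond. N9 and N10 each carry one double bond to carbon in the azine, to C7 on one side and to C1 on the other. C4-C7 drops to a single bond. C2-C4 rises to a double bond, and C2 is a methylene end with two hydrogens. C4 keeps its methyl group and is bonded to C7, which keeps its own.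

The comparison is of electronic energies in the gas phase; each reaction energy is taken between the reactant and the product, each at its lowest located minimum; the geometries come from B3LYP-D3(BJ)/def2-SVP and stay the same at both levels. This step's reaction energy is -21.0 kcal/mol at B3LYP-D3(BJ)/def2-SVP and -30.0 kcal/mol at ωB97M-V/def2-TZVP; that is a shift of -9.0 kcal/mol. In this class, with 99 steps counted, the median shift is -7.2 kcal/mol, with eight of ten between -8.6 kcal/mol and -5.9 kcal/mol; this step, one of those counted, lies under that span. On a further step of the class, the class's rule gives that step's reaction energy at ωB97M-V/def2-TZVP as the one at B3LYP-D3(BJ)/def2-SVP less 7.2 kcal/mol, give or take 1.4 kcal/mol, that span's farthest reach from its median; such a margin covers the move from one level to the other and says nothing of the error left at the second. This step by the rule: -21.0 kcal/mol less 7.2 kcal/mol comes to -28.2 kcal/mol; the value computed at ωB97M-V/def2-TZVP is -30.0 kcal/mol, 1.8 kcal/mol away, outside the margin; taken over unchanged, the value at B3LYP-D3(BJ)/def2-SVP would lie 9.0 kcal/mol from the one at ωB97M-V/def2-TZVP.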